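Start with the groups on the reacting atoms. In the amine borane `COC[NH2+:9][BH3-:3]`, N9 carries a methoxymethyl group, one hydrogen, the hydrogen H9 and the boron B3, and B3 carries H3 with two further hydrogens. As drawn, N9 bears a positive formal charge and B3 a negative one. The oxygen of the methoxymethyl group is separated from N9 by one methylene carbon, and its other side carries a methyl group. In the imine `C/[N:6]=[CH:7]/CC(F)(F)F`, N6 carries a methyl group, while C7 carries one hydrogen and a methylene group that joins it to a trifluoromethyl group. C7-N6 is drawn as a double bond.

Written as one equation, the step is `COC[NH2+:9][BH3-:3].C/[N:6]=[CH:7]/CC(F)(F)F>>COC[NH:9][BH2:3].C[NH:6][CH2:7]CC(F)(F)F`. The step drawn here, read from left to right, is a transfer of two hydrogens from an amine borane to an imine.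

Reading the two sides against each other, H9-N6 and H3-C7 are the two bonds that form, and H9-N9 and B3-H3 are the two that break. C7-N6 drops to a single bond. On the right-hand side neither N9 nor B3 bears a formal charge. N6 still carries its methyl group and C7 its methylene group, with the former H9 now on N6 and the former H3 now on C7. H9 thus moves from nitrogen to nitrogen, and H3 from boron to carbon. What the drawing leaves open concerns the path: where the transition state lies, what barrier it poses, and how the bond changes run against one another.

Unless the sentence names something else, read every energy as electronic energy at B3LYP-D3(BJ)/def2-SVP in the gas phase and every barrier as measured from the complex of the two partners. Bond orders are Wiberg bond orders in the IAO basis.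

Where does the transition state lie? The transition state lies at 40% of the stretch of the path in which the bonds change. There the atoms to watch are H9, between N9 and N6, and H3, between B3 and C7: 40% into the stretch of the path in which the bonds change, the electronic energy at B3LYP-D3(BJ)/def2-SVP in the gas phase stands at 19.5 kcal/mol above the complex of the two partners; H9-N6 is 1.33 Å long (bond order 0.42), H3-C7 is 1.52 Å long (0.33), H9-N9 is 1.26 Å long (0.48), B3-H3 is 1.35 Å long (0.60).

How high is the barrier? The calculation gives a 19.5 kcal/mol barrier above the complex of the two partners, in electronic energy at B3LYP-D3(BJ)/def2-SVP in the gas phase. Beside it stands a 24.4 kcal/mol barrier above the complex of the two partners, in electronic energy at ωB97M-V/def2-TZVP//B3LYP-D3(BJ)/def2-SVP in the gas phase.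

How far have the bond changes come at the transition state? Judged by how far the bond changes have come at the transition state, 39% on average (under 40% early, over 60% late), the transition state is early; the per cent of the stretch says where it lies on the way, which is another measure.

And the two bonds that form, H9-N6 and H3-C7: do they change together or one after the other? Along the path H9-N6 and H3-C7 change together.

Turn now to H9-N9 and B3-H3, the two bonds that break: 73% into the stretch of the path in which the bonds change, the electronic energy at B3LYP-D3(BJ)/def2-SVP in the gas phase stands at 4.2 kcal/mol below the complex of the two partners; H9-N6 is 1.02 Å long (bond order 0.84), H3-C7 is 1.13 Å long (0.81), H9-N9 is 1.83 Å long (0.07), B3-H3 is 1.76 Å long (0.12). The point at 73% of that stretch is not the path's end: its energy stands 17.9 kcal/mol above the minimum at the product end of the path. For the whole step the calculation finds a reaction energy that comes to -22.1 kcal/mol between the minima at the two ends of the path, in electronic energy at B3LYP-D3(BJ)/def2-SVP in the gas phase.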